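The forecaster saw the structures, the list of bonds that change, the level of theory, the medium and the question asked, and it saw no number from the calculation. The step as drawn is `C1(CC1)C(C1CC1)N(c1c2nc[nH]c2nc(C#CC)n1)[C:9]([O:8][C:2](C)([CH3:1])C)=[O:7]>>C1C(C1)C(C1CC1)N([C:9](=[O:8])[OH:7])c1nc(C#CC)nc2c1nc[nH]2.C[C:2](=[CH2:1])C`. As drawn, the step is a loss of isobutene from a tert-butyl carbamate. In the reactant, C9 is bonded to a ring-bearing nitrogen, carries O7 by a double bond and carries O8 by a single bond. O8 is bonded to C2, the central carbon of the tert-butyl group, and C1 is one of the methyl carbons on C2, bearing H1. In the products, O7-H1 is a new bond, while O8-C2 and C1-H1 are lost. C9-O7 becomes single, C9-O8 turns into a double bond, and C2-C1 becomes double in isobutene.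

The forecaster reasoned that no external base or acid would take part. The forecaster argued that any charge separation would have to be carried within the molecule. Tertiary C2 should stabilise cationic character, so the forecaster expected a strongly asynchronous transition state. The forecaster pictured the tert-butyl fragment as a cation loosely paired with a carbamate-like anion. The tertiary centre should stretch O8-C2 well beyond what a primary or secondary ester would need. H1 was expected to be shared between C1 and O7. The forecaster reasoned that oxygen would hold a proton tightly, and that this would make O7-H1 slightly shorter. The forecaster also argued that incomplete alkene formation would keep that bond from being much further along.

For the barrier, the forecaster reasoned that the nitrogen lone pair would donate into the carbonyl group. That donation should make O7 more basic and help it accept the proton. The electron-poor ring on the nitrogen was expected to compete for the lone pair and weaken the donation. The forecaster concluded that these influences would largely offset each other. The forecaster judged that a single value for the barrier would come from that balance.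

The origin of the coordinates and energies is a neural network potential, OrbMol v2. The potential aims to copy ωB97M-V in def2-TZVPD. A small network taught on like steps at the potential's target DFT level adjusted the electronic energies and left the geometries unchanged. Gas-phase electronic energy is meant, measured from the path's first minimum. The calculated step comes with a 9.8 kcal/mol reaction energy between the two end minima, with the products together as one complex. For the saddle point, the computation returns an activation barrier of 40.6 kcal/mol. The blind guess of 39.0 kcal/mol for the barrier lies 1.6 kcal/mol under the calculated value. The barrier is that of a single starting conformer.

Wiberg bond orders were computed with GFN2-xTB. Around the carbamate carbon and in the isobutene unit, the optimised saddle point shows a C9-O7 bond order of 1.39 at the saddle point, a C9-O8 bond order of 1.45 and a C2-C1 bond order of 1.36. The three bonds that form or break come with an O8-C2 bond order of 0.20, a C1-H1 bond order of 0.55 and an O7-H1 bond order of 0.27.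

Now the distances. The optimised reactant has O8-C2 of length 1.46 Å in the path's first minimum and C1-H1 at 1.09 Å in the path's first minimum. On the methyl side, the computed saddle point has C1-H1 measuring 1.25 Å at the saddle point. The breaking bond to C2 appears as O8-C2 at 2.19 Å in the transition structure. The guess of 2.30 Å for O8-C2 is 0.11 Å longer than the calculated value. The product carbamic acid has O7-H1 at 0.98 Å in the path's last minimum. The forming bond on oxygen comes out with O7-H1 measuring 1.41 Å at the saddle point. The forecast of 1.30 Å for O7-H1 is 0.11 Å shorter than the calculated value. The guess that O7-H1 would be slightly shorter than C1-H1 at the saddle point did not hold. Zero-point energy is left out of the electronic energies, while a hydrogen moves in this step.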